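Which bonds change in the step `Fc1cc(F)cc([C:1]([CH:4]=[C:7]=[O:10])=[O:2])c1.C[C:6]#[CH:9]>>C[c:6]1[o:2][c:1](-c2cc(F)cc(F)c2)[cH:4][c:7](=[O:10])[cH:9]1`, and what barrier does the calculation give for it?

Two bonds have to be made, O2-C6 and C7-C9. As drawn, from left to right, this step is a [4+2] cycloaddition of an alpha-oxoketene with an alkyne to a 4H-pyran-4-one. In the oxoketene, the ketone carbon C1 carries O2 through a double bond and, as its substituent, a phenyl ring with fluorine at both meta positions. C1 is joined by a single bond to C4, which bears one hydrogen and is doubly bonded to C7, the ketene carbon. C7 in turn is doubly bonded to O10. The stretch O2, C1, C4, C7 reacts at its two ends, O2 and C7. The alkyne is propyne: C6 bears the methyl group, C9 is the terminal carbon with one hydrogen, and C6-C9 is a triple bond. As drawn, O2 joins the methyl-bearing C6, and C7 joins the hydrogen-bearing C9. All atoms of both reactants stand in the product, and no bond breaks outright. In the same step, O2-C1 drops to a single bond, C4-C7 drops to a single bond, C1-C4 rises to a double bond, and the triple bond C6-C9 becomes a double bond. What is new in the product is a six-membered ring of O2, C1, C4, C7, C9 and C6, with O2 as the ring oxygen between C1 and C6. There C1 bears the fluorinated phenyl ring, C6 the methyl group, C4 and C9 one hydrogen each, and C7 stands in the ring as a carbonyl carbon bearing O10.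

Electronic energies in the gas phase, barriers from the separated molecules; both levels on geometries from B3LYP-D3(BJ)/def2-SVP. From M06-2X/def2-TZVP to ωB97M-V/def2-TZVP this step's barrier goes from 20.0 kcal/mol to 19.4 kcal/mol: by -0.6 kcal/mol. In its class, 127 steps computed alike, the same change comes to -1.0 kcal/mol in the median and to between -1.6 kcal/mol and -0.3 kcal/mol in eight of ten: this step lies inside that span. For a next step of this class computed alike: add the class's median to the barrier at M06-2X/def2-TZVP and allow for 0.7 kcal/mol: in eight of ten or more of these steps the sum lay that near the barrier at ωB97M-V/def2-TZVP. On this step itself 20.0 kcal/mol with the median added gives 19.0 kcal/mol, 0.4 kcal/mol from the 19.4 kcal/mol at ωB97M-V/def2-TZVP: within that allowance; with nothing added the two barriers lie 0.6 kcal/mol apart; this step is itself among the 127 steps counted.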